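As drawn, the reactant `N#[C:2][CH:8](O)[CH:9]=[O:5]` carries three groups on one carbon. C8 bears the cyano group through C2, a hydroxyl group, and the aldehyde carbon C9, which is doubly bonded to O5. The product `N#[C:2][O:5]/[CH:9]=[CH:8]/O` has the cyano carbon on O5, and the hydroxyl group stays on C8. Setting the two drawings side by side gives the list of changes. C8-C2 breaks. C2-O5 forms. C8-C9 rises to a double bond. C9-O5 drops to a single bond. The reacting atoms C2, C8, C9 and O5 make a ring of four atoms at the transition state, so the cyano group is exchanged between the two outer atoms of a three-atom frame.

What would one expect from the structures alone? A forecaster who saw no number pictured a strongly polarised arrangement. The forecaster reasoned that cyanide is a good leaving group and that the hydroxyl group should stabilise positive charge building up on C8. The forecaster thought that O5 would attack only once that charge had developed. It therefore expected C8-C2 to be substantially stretched at the transition state, and it expected C2-O5 to be fairly long there as well. By the same argument the breaking bond should have made the greater share of its change in bond order. On the energy, the forecaster argued that conjugation in the product would ease the step somewhat. The forecaster judged that a four-membered migration in the gas phase should nevertheless remain costly.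

The geometry of the saddle point comes next, and the calculation gives lengths of 1.54 Å for C2-O5 and 1.90 Å for C8-C2 at the transition state. On the forming bond: the forecast of 1.95 Å for C2-O5 came out 0.41 Å too long. On the breaking bond: the forecast of 2.10 Å for C8-C2 came out 0.20 Å too long.

Lengths alone do not say how much of each bond is present. A word on definitions is needed here: by bond order is meant the Wiberg bond order in the IAO basis, by charge the IAO charge, at B3LYP-D3(BJ)/def2-SVP on the data set's geometries. The calculation gives a bond order of 0.74 for C2-O5 at the transition state and a bond order of 0.47 for C8-C2. Expressed as shares of the whole change, C2-O5 has made 66% of its change in bond order, and C8-C2 has made 54% of its change in bond order. On the comparison of these two bonds: the blind forecast that C8-C2 would be further along than C2-O5 at the transition state has the numbers leaning against it: they put C2-O5 ahead, though not by enough on every measure for a firm call. The two bonds of the frame that change only in order show a bond order of 1.30 for C8-C9 at the transition state and a bond order of 1.37 for C9-O5. How polarised is the ring? The charges found are 0.16 e on C2, -0.03 e on C8 and -0.24 e on O5. As for where this picture stands between the two sides, the saddle point is central, and the calculation gives a synchronicity of 0.90 at the transition state.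

Only now does the energy come into question, and its convention has to be fixed: unless something else is named, an energy here is an electronic energy at B3LYP-D3/TZVP in the gas phase, and a barrier is counted from the reactant as the data set optimised it on its own. Bond orders and charges are ours, at B3LYP-D3(BJ)/def2-SVP on the geometries of the RGD1 data set; the energies are that set's own, at B3LYP-D3/TZVP; the set assigned the saddle point to this reaction with a trained classifier, and it reports no path followed from it at a DFT level. For the forward direction the calculation gives a barrier of 85.1 kcal/mol in electronic energy at B3LYP-D3/TZVP in the gas phase (above the reactant as the data set optimised it on its own). On this quantity: the blind forecast of 38.0 kcal/mol for the barrier in electronic energy at B3LYP-D3/TZVP in the gas phase (above the reactant as the data set optimised it on its own) came out 47.1 kcal/mol too low. The comparison of the two sides comes out as a reaction energy of 24.0 kcal/mol in electronic energy at B3LYP-D3/TZVP in the gas phase (between the molecules of the two sides, each as the data set optimised it on its own). For the way back the calculation gives a reverse barrier of 61.1 kcal/mol in electronic energy at B3LYP-D3/TZVP in the gas phase (above the product as the data set optimised it on its own).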